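`[CH:2]#[N+:7][O-:3].CS[CH:8]=[CH2:1]>>CS[C@H:8]1[CH:2]=[N:7][O:3][CH2:1]1`

`C[C:2]#[N+:7][O-:3].CS[CH:8]=[CH2:1]>>CS[C@@H:8]1[C:2](C)=[N:7][O:3][CH2:1]1`

The two reactions shown share their class: either one, taken from left to right as drawn, is a 1,3-dipolar cycloaddition of a nitrile oxide to an alkene.

Both the hydrogen member and the methyl member take the same alkene on the left-hand side, with a methylthio group on C8 and C1 as its methylene end. Its partner in each is a nitrile oxide, the chain C2, N7, O3, with a positive formal charge on N7 and a negative one on O3. The right-hand side of each is a single molecule, a ring of five atoms running C8, C2, N7, O3, C1. Two bonds are new there: C2-C8 and O3-C1. The C8-C1 double bond drops to a single bond, the C2-N7 triple bond drops to a double bond, and both formal charges are gone. The one group changed is a hydrogen atom in the hydrogen member and a methyl group in the methyl member. On each side it sits directly on C2, an atom whose bonds change.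

Gas phase and electronic energy are common to the four reaction energies; two reaction energies within 1.0 kcal/mol of each other are too close to call; otherwise the more negative one is named as the lower; structures are not part of the comparison: reactants and products are those optimised at B3LYP-D3(BJ)/def2-SVP for both levels; a reaction energy is, for both members, the difference between the separate, relaxed molecules of the two sides, left-hand side subtracted from right-hand side.

At B3LYP/def2-SVP the reaction energy of the hydrogen member is -35.9 kcal/mol and that of the methyl member -34.7 kcal/mol: the hydrogen member is lower in reaction energy by 1.2 kcal/mol.

At B3LYP-D3(BJ)/def2-SVP, -41.3 kcal/mol is computed as the reaction energy of the hydrogen member, -41.7 kcal/mol as that of the methyl member; neither is named as the lower, since 0.4 kcal/mol is too close to call.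

Run the methyl member's reaction forwards and the hydrogen member's backwards, on paper: the energy of that exchange is the methyl member's reaction energy less the hydrogen member's.

From B3LYP/def2-SVP to B3LYP-D3(BJ)/def2-SVP, -5.4 kcal/mol is the shift of the hydrogen member's reaction energy and -7.0 kcal/mol that of the methyl member's: the difference goes from +1.2 kcal/mol to -0.4 kcal/mol, a change of 1.6 kcal/mol.

In this class, where 865 pairs of 961 reactions are counted, the median shift of a reaction energy is 7.4 kcal/mol in size, the median change of a difference 0.6 kcal/mol; eight in ten differences change by 1.3 kcal/mol or less; 597 pairs can be ranked at B3LYP/def2-SVP, and at B3LYP-D3(BJ)/def2-SVP the ranking is unchanged in 528, reversed in 8 and lost, as too close, in 61; this pair is part of that count.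

If a further pair from the class is to be judged, no correction is applied: the difference at B3LYP/def2-SVP is taken over at B3LYP-D3(BJ)/def2-SVP, and eight times out of ten that misses by 1.3 kcal/mol or less; the ranking is kept in 528 of 597 ranked pairs; single reaction energies are shifted at least twice as much, 7.4 kcal/mol against 0.6 kcal/mol in the median; whether either level is right in itself, these counts do not say.

In this pair the difference changes by 1.6 kcal/mol, outside the rule's 1.3 kcal/mol; the hydrogen member lies lower at B3LYP/def2-SVP, while at B3LYP-D3(BJ)/def2-SVP no lower member can be named.

How often such an estimate holds was counted on some computed cases of the class; for further cases it may hold less often.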